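As drawn in `N#C[C@H:2]1C[NH:4]1>>N#C[C-:2]1C[NH2+:4]1`, C2 carries a cyano group and the hydrogen H2, and its ring neighbour N4 carries one hydrogen. A class here gathers steps in which the same bonds change; in this step a hydrogen-nitrogen bond forms and a carbon-hydrogen bond breaks; its fellow members are steps that start from one molecule, from two public data sets, recomputed here. For the class it counts which bonds change and which of them share an atom, nothing else in the molecule; no member has more than 9 non-hydrogen atoms. The reactant is an aziridine, a three-membered ring of one nitrogen and two carbons; the third ring member is an unlabelled methylene carbon, bonded to both C2 and N4. The cyano group is attached through its carbon, which is triple-bonded to a terminal nitrogen. With four different neighbours, C2 is a stereocentre, and the drawing fixes its configuration. N4 is a neutral amine nitrogen with three single bonds. The reacting hydrogen H2 passes from carbon to nitrogen, between two atoms that are directly bonded to each other, within one molecule and with no second molecule as partner. The C2-H2 bond breaks and the N4-H2 bond forms. In the product C2 bears three neighbours, a formal negative charge and no stereo mark, and N4 bears two hydrogens, four single bonds and a formal positive charge, with the two formal charges on adjacent ring atoms. Both barriers are electronic energies in the gas phase, counted from the minimum at the reactant end of the path, on geometries from B3LYP-D3(BJ)/def2-SVP. From B3LYP-D3(BJ)/def2-SVP to ωB97M-V/def2-TZVP this step's barrier goes from 61.7 kcal/mol to 62.7 kcal/mol: by +1.0 kcal/mol. In its class, 223 steps computed alike, the same change comes to -0.8 kcal/mol in the median and to between -2.2 kcal/mol and +1.9 kcal/mol in eight of ten: this step lies inside that span. A median move of -0.8 kcal/mol is less than the scatter around it: the allowance counts for more than the median; for a next step computed alike expect the barrier at ωB97M-V/def2-TZVP within 2.7 kcal/mol of its barrier at B3LYP-D3(BJ)/def2-SVP plus the class's median: in the class itself that held for eight of ten or more of the steps. With nothing added this step's barriers at B3LYP-D3(BJ)/def2-SVP and at ωB97M-V/def2-TZVP lie 1.0 kcal/mol apart; once the median is added the distance is 1.8 kcal/mol (the sum: 60.9 kcal/mol): within the allowance; for this one step adding the median widens the miss. The 223 steps counted include this step.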